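Look at the bonds you have to make and break in `COC(=O)OC[C:8]#[CH:7].C1CO[BH:9]O1>>COC(=O)OC/[CH:8]=[CH:7]/[B:9]1OCCO1`: C7-B9 forms, C8-H9 forms, and B9-H9 breaks. C7 and C8 share a triple bond on the left and a double bond on the right. The borane's ring has five atoms and stays intact, and the chain that carries the carbonate group stays on C8.

As drawn, from left to right, this step is a hydroboration of an alkyne by a free monomeric borane, boron and hydrogen adding to one side over four centres.

So how high is this step? That sounds like one question with one answer, yet a single saddle point can carry several correct numbers. Which kind of energy do you quote? Which level? Which medium?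

Start with a fixed reference. Unless the sentence names something else, read every energy as electronic energy at ωB97M-V/def2-TZVP on geometries from B3LYP-D3(BJ)/def2-SVP in the gas phase and every barrier as measured from the complex of the two partners. For this saddle point you get a barrier of 40.7 kcal/mol in electronic energy above the complex of the two partners at ωB97M-V/def2-TZVP//B3LYP-D3(BJ)/def2-SVP in the gas phase.

Now go through the kinds of energy, one at a time. What does zero-point energy do? You arrive at a barrier of 39.6 kcal/mol in electronic energy with zero-point energy above the complex of the two partners at ωB97M-V/def2-TZVP//B3LYP-D3(BJ)/def2-SVP in the gas phase. Enthalpy is the next stop, with a barrier of 38.7 kcal/mol in enthalpy above the complex of the two partners at ωB97M-V/def2-TZVP//B3LYP-D3(BJ)/def2-SVP in the gas phase. Then comes free energy, where you find a barrier of 41.4 kcal/mol in free energy (harmonic, 1 atm) above the complex of the two partners at ωB97M-V/def2-TZVP//B3LYP-D3(BJ)/def2-SVP in the gas phase. The low modes get their own treatment in a barrier of 40.8 kcal/mol in free energy (low modes after Grimme, 1 atm) above the complex of the two partners at ωB97M-V/def2-TZVP//B3LYP-D3(BJ)/def2-SVP in the gas phase.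

What about the reference state? The standard state of a free energy for a dissolved species is the fixed concentration at which that species is counted. Take the other standard state and you read a barrier of 41.4 kcal/mol in free energy (harmonic, 1 M) above the complex of the two partners at ωB97M-V/def2-TZVP//B3LYP-D3(BJ)/def2-SVP in the gas phase, beside a barrier of 40.8 kcal/mol in free energy (low modes after Grimme, 1 M) above the complex of the two partners at ωB97M-V/def2-TZVP//B3LYP-D3(BJ)/def2-SVP in the gas phase.

Now keep the geometries and change the level. On the geometries optimised at B3LYP-D3(BJ)/def2-SVP, the saddle point's and those of the minima on both sides, the barrier in electronic energy above the complex of the two partners in the gas phase comes to 41.8 kcal/mol at B3LYP-D3(BJ)/def2-SVP, 43.4 kcal/mol at B3LYP-D3(BJ)/def2-TZVP, 41.9 kcal/mol at M06-2X/6-311+G(d,p), 39.2 kcal/mol at ωB97X-D/def2-SVP and 40.7 kcal/mol at ωB97M-V/def2-TZVP. How does each one stand against the level of the geometries themselves? Begin with the basis: from B3LYP-D3(BJ)/def2-SVP to B3LYP-D3(BJ)/def2-TZVP//B3LYP-D3(BJ)/def2-SVP the barrier, counted from the complex of the two partners, rises by 1.6 kcal/mol; both barriers are in electronic energy in the gas phase. Next, from B3LYP-D3(BJ)/def2-SVP to M06-2X/6-311+G(d,p)//B3LYP-D3(BJ)/def2-SVP the barrier, counted from the complex of the two partners, moves by 0.1 kcal/mol: the two values count as about the same; both barriers are in electronic energy in the gas phase. Then, from B3LYP-D3(BJ)/def2-SVP to ωB97X-D/def2-SVP//B3LYP-D3(BJ)/def2-SVP the barrier, counted from the complex of the two partners, falls by 2.6 kcal/mol; both barriers are in electronic energy in the gas phase.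

And what does a continuum around the molecules do? Take one solvent with its two models: the barrier, counted from the complex of the two partners, falls by 3.8 kcal/mol on the way from the gas phase into a conductor-like polarizable continuum model of acetonitrile, at B3LYP-D3(BJ)/def2-SVP, in electronic energy, and the barrier, counted from the complex of the two partners, falls by 3.3 kcal/mol on the way from the gas phase into the SMD (solvation model based on density) continuum model of acetonitrile, at B3LYP-D3(BJ)/def2-SVP, in electronic energy. Take the other solvent in the same way: the barrier, counted from the complex of the two partners, falls by 2.1 kcal/mol on the way from the gas phase into a conductor-like polarizable continuum model of toluene, at B3LYP-D3(BJ)/def2-SVP, in electronic energy, and the barrier, counted from the complex of the two partners, falls by 1.9 kcal/mol on the way from the gas phase into the SMD (solvation model based on density) continuum model of toluene, at B3LYP-D3(BJ)/def2-SVP, in electronic energy.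

Where does the step lead? The path ends with a reaction energy that comes to -44.6 kcal/mol in electronic energy between the minima at the two ends of the path at B3LYP-D3(BJ)/def2-SVP in the gas phase. The step has a reaction energy that comes to -44.1 kcal/mol in electronic energy between the minima at the two ends of the path at ωB97M-V/def2-TZVP//B3LYP-D3(BJ)/def2-SVP in the gas phase.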